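I start with the drawing: `O=[N+]([O-])c1cccc([C@@H:2]([O:8][CH:5]=[CH2:4])[CH:9]=[CH2:1])c1>>O=[N+]([O-])c1cccc(/[CH:2]=[CH:9]\[CH2:1][CH2:4][CH:5]=[O:8])c1`. C2 carries a hydrogen, a benzene ring with a nitro group on it, the ether oxygen O8 and a vinyl group made of C9 and C1. O8 carries a second vinyl group, made of C5 and C4. Now I commit to the bond changes. C4-C1 forms. O8-C2 breaks. C5-O8 rises to a double bond. C2-C9 rises to a double bond. C4-C5 drops to a single bond. C9-C1 drops to a single bond. In the product the benzene ring stands on the new double bond, and the oxygen ends up in an aldehyde group at the other end of the chain.

The step drawn here, read from left to right, is a Claisen-type [3,3]-sigmatropic rearrangement of an allyl vinyl or allyl aryl ether, sulfide or amine.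

At the saddle point the reacting atoms form a ring of six atoms, and its shape is chair. I take the geometry from B3LYP-D3(BJ)/def2-SVP, in the gas phase: the saddle point and the minima on both sides were optimised there. Every other level is a single point on those structures. How high is the barrier? What does each other level do to it? Where does the product lie? Unless something else is named, barriers are counted from the reactant at its lowest located minimum and given in electronic energy, in the gas phase, at B3LYP-D3(BJ)/def2-SVP.

I go through the other levels one name at a time. With B3LYP-D3(BJ)/def2-SVP as the reference, B3LYP/6-31G(d)//B3LYP-D3(BJ)/def2-SVP moves the barrier, counted from the reactant at its lowest located minimum, by no more than 0.3 kcal/mol, in electronic energy in the gas phase: the two values count as about the same. Next I ask what the dispersion term does. At B3LYP-D3(BJ)/def2-SVP, in electronic energy, the D3(BJ) dispersion term lowers the barrier, counted from the reactant at its lowest located minimum, by 2.5 kcal/mol. Two names remain, and I take them in turn. With B3LYP-D3(BJ)/def2-SVP as the reference, ωB97M-V/def2-TZVP//B3LYP-D3(BJ)/def2-SVP gives a barrier, counted from the reactant at its lowest located minimum, that is 6.3 kcal/mol higher, in electronic energy in the gas phase. With B3LYP-D3(BJ)/def2-SVP as the reference, ωB97X-D/def2-TZVP//B3LYP-D3(BJ)/def2-SVP gives a barrier, counted from the reactant at its lowest located minimum, that is 6.2 kcal/mol higher, in electronic energy in the gas phase.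

Now I write down the barriers themselves, in the same order of levels. One set of structures, the saddle point and the minima on both sides as optimised at B3LYP-D3(BJ)/def2-SVP, gives a barrier in electronic energy above the reactant at its lowest located minimum in the gas phase of 25.6 kcal/mol at B3LYP-D3(BJ)/def2-SVP, 25.9 kcal/mol at B3LYP/6-31G(d), 28.1 kcal/mol at B3LYP/def2-SVP, 31.9 kcal/mol at ωB97M-V/def2-TZVP and 31.8 kcal/mol at ωB97X-D/def2-TZVP.

That leaves the product. I begin again with the level of the geometry, and the calculation has a reaction energy of -19.9 kcal/mol in electronic energy between the reactant and the product, each at its lowest located minimum at B3LYP-D3(BJ)/def2-SVP in the gas phase. Next in my order comes a reaction energy of -21.4 kcal/mol in electronic energy between the reactant and the product, each at its lowest located minimum at B3LYP/6-31G(d)//B3LYP-D3(BJ)/def2-SVP in the gas phase. After it I note a reaction energy of -20.3 kcal/mol in electronic energy between the reactant and the product, each at its lowest located minimum at B3LYP/def2-SVP//B3LYP-D3(BJ)/def2-SVP in the gas phase. The two remaining names bring a reaction energy of -18.5 kcal/mol in electronic energy between the reactant and the product, each at its lowest located minimum at ωB97M-V/def2-TZVP//B3LYP-D3(BJ)/def2-SVP in the gas phase, and then a reaction energy of -20.5 kcal/mol in electronic energy between the reactant and the product, each at its lowest located minimum at ωB97X-D/def2-TZVP//B3LYP-D3(BJ)/def2-SVP in the gas phase.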